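Which bonds are made and which are lost in `C=C/[CH:2]=[N+:3](/C)[CH2-:5].N#CC[CH:7]=[CH2:4]>>C=C[C@@H:2]1[N:3](C)[CH2:5][C@H:7](CC#N)[CH2:4]1`, and what is each molecule on the two sides of this step?

Two bonds have to be made, C2-C4 and C5-C7, and each joins an end of one reactant to an end of the other. The step drawn here, read from left to right, is a 1,3-dipolar cycloaddition of an azomethine ylide to an alkene.

On the left stands the ylide `C=C/[CH:2]=[N+:3](\[CH2-:5])C`. Its C2 carries one hydrogen and a vinyl group and is double-bonded to N3. N3 bears a methyl group and the formal positive charge, and its other neighbour is C5, a methylene end with the formal negative charge. Beside it stands the alkene `[CH2:4]=[CH:7]CC#N`. C4 is its terminal methylene carbon, and C7, double-bonded to C4, carries one hydrogen and a cyanomethyl group.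

On the right stands one molecule, `C=C[C@H:2]1[CH2:4][C@@H:7](CC#N)[CH2:5][N:3]1C`, a neutral ring of five atoms: N3, C2, C4, C7 and C5. C2-N3 drops to a single bond, and C4-C7 drops to a single bond. The formal charges of the ylide are gone from the drawing, and C2 and C7 are stereocentres, each with the configuration drawn.

The two levels differ in how the energy is computed, not in the structures: the geometries are those of B3LYP-D3(BJ)/def2-SVP; the comparison is of electronic energies in the gas phase; each reaction energy is taken between the separate, relaxed molecules of the two sides. This step's reaction energy is -62.8 kcal/mol at B3LYP-D3(BJ)/def2-SVP and -70.7 kcal/mol at ωB97M-V/def2-TZVP, a shift of -7.9 kcal/mol. Within the class, over 449 counted steps, shifts run from -8.5 kcal/mol to -5.0 kcal/mol in eight cases of ten, with a median of -6.9 kcal/mol; among those counted, this step lies inside that span. For a further step of this class, the estimate of the reaction energy at ωB97M-V/def2-TZVP is the value at B3LYP-D3(BJ)/def2-SVP less 6.9 kcal/mol, usually to within 1.9 kcal/mol (how far that span reaches from its median); such a margin covers the move from one level to the other and says nothing of the error left at the second. Worked on this step, -62.8 kcal/mol less 6.9 kcal/mol makes -69.7 kcal/mol; the calculation at ωB97M-V/def2-TZVP has -70.7 kcal/mol; the difference, 1.0 kcal/mol, is inside the margin.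

How often such an estimate holds was counted on some computed cases of the class; for further cases it may hold less often.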